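In `c1cc([C:7](c2ccoc2)=[CH:1][CH2:8][N:3]=[N+:5]=[N-:2])co1>>c1cc([C:7](c2ccoc2)([N:2]=[N+:5]=[N-:3])[CH:1]=[CH2:8])co1` one bond has to break, N3-C8, and one has to form, N2-C7. C1-C7 drops to a single bond and C8-C1 rises to a double bond in the same step. N2, a terminal nitrogen of the chain in the reactant, ends up bound to C7, which carries two furan rings on both sides of the arrow. N3, bound to C8 on the left, is the terminal nitrogen on the right.

The step drawn here, read from left to right, is a [3,3]-sigmatropic shift of an allylic azide (Winstein rearrangement).

How high is the saddle point between these two structures? Does one number answer that, and how does the answer move with the kind of energy, the level of theory and the medium?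

Barriers are counted from the reactant at its lowest located minimum; unless something else is named they are given in electronic energy, in the gas phase, at ωB97M-V/def2-TZVP//B3LYP-D3(BJ)/def2-SVP. For the bare electronic energy, the calculation arrives at a barrier of 30.2 kcal/mol at ωB97M-V/def2-TZVP//B3LYP-D3(BJ)/def2-SVP in the gas phase, in electronic energy, above the reactant at its lowest located minimum. Zero-point energy brings this saddle point to a barrier of 28.3 kcal/mol at ωB97M-V/def2-TZVP//B3LYP-D3(BJ)/def2-SVP in the gas phase, in electronic energy with zero-point energy, above the reactant at its lowest located minimum. Enthalpy comes next, with a barrier of 28.1 kcal/mol at ωB97M-V/def2-TZVP//B3LYP-D3(BJ)/def2-SVP in the gas phase, in enthalpy, above the reactant at its lowest located minimum. The harmonic free energy stands at a barrier of 29.1 kcal/mol at ωB97M-V/def2-TZVP//B3LYP-D3(BJ)/def2-SVP in the gas phase, in free energy (harmonic, 1 atm), above the reactant at its lowest located minimum.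

The treatment of low modes after Grimme gives each vibration an entropy between that of a harmonic oscillator and that of a free rotor, closer to the rotor the softer the vibration, while zero-point energy and enthalpy stay harmonic. With this treatment the calculation places the saddle point at a barrier of 28.8 kcal/mol at ωB97M-V/def2-TZVP//B3LYP-D3(BJ)/def2-SVP in the gas phase, in free energy (low modes after Grimme, 1 atm), above the reactant at its lowest located minimum.

The standard state is the remaining choice. The harmonic route then has a barrier of 29.1 kcal/mol at ωB97M-V/def2-TZVP//B3LYP-D3(BJ)/def2-SVP in the gas phase, in free energy (harmonic, 1 M), above the reactant at its lowest located minimum, and the route after Grimme has a barrier of 28.8 kcal/mol at ωB97M-V/def2-TZVP//B3LYP-D3(BJ)/def2-SVP in the gas phase, in free energy (low modes after Grimme, 1 M), above the reactant at its lowest located minimum.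

The same ladder can be walked at the level of the geometries. There, going from electronic energy to electronic energy with zero-point energy at B3LYP-D3(BJ)/def2-SVP in the gas phase lowers the barrier, counted from the reactant at its lowest located minimum, by 1.9 kcal/mol, and going from electronic energy to enthalpy at B3LYP-D3(BJ)/def2-SVP in the gas phase lowers the barrier, counted from the reactant at its lowest located minimum, by 2.1 kcal/mol. For the free energies, going from electronic energy to free energy (harmonic, 1 atm) at B3LYP-D3(BJ)/def2-SVP in the gas phase lowers the barrier, counted from the reactant at its lowest located minimum, by 1.1 kcal/mol, and going from electronic energy to free energy (low modes after Grimme, 1 atm) at B3LYP-D3(BJ)/def2-SVP in the gas phase lowers the barrier, counted from the reactant at its lowest located minimum, by 1.4 kcal/mol.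

Other levels can be applied to the same structures. With the saddle point and the minima on both sides kept as optimised at B3LYP-D3(BJ)/def2-SVP, the barrier in electronic energy above the reactant at its lowest located minimum in the gas phase comes to 27.1 kcal/mol at B3LYP-D3(BJ)/def2-SVP, 24.9 kcal/mol at B3LYP-D3(BJ)/def2-TZVP, 31.5 kcal/mol at M06-2X/def2-TZVP, 34.4 kcal/mol at ωB97X-D/def2-SVP and 30.2 kcal/mol at ωB97M-V/def2-TZVP. Each alternative can also be set against the level of the optimisation. The first comparison stays with one functional: with B3LYP-D3(BJ)/def2-SVP as the reference, B3LYP-D3(BJ)/def2-TZVP//B3LYP-D3(BJ)/def2-SVP gives a barrier, counted from the reactant at its lowest located minimum, that is 2.2 kcal/mol lower, in electronic energy in the gas phase. The second brings in another functional: with B3LYP-D3(BJ)/def2-SVP as the reference, M06-2X/def2-TZVP//B3LYP-D3(BJ)/def2-SVP gives a barrier, counted from the reactant at its lowest located minimum, that is 4.4 kcal/mol higher, in electronic energy in the gas phase. The third keeps the basis set of the optimisation: with B3LYP-D3(BJ)/def2-SVP as the reference, ωB97X-D/def2-SVP//B3LYP-D3(BJ)/def2-SVP gives a barrier, counted from the reactant at its lowest located minimum, that is 7.3 kcal/mol higher, in electronic energy in the gas phase.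

The last variation concerns the surrounding medium. At B3LYP-D3(BJ)/def2-SVP, in electronic energy, a conductor-like polarizable continuum model of toluene in place of the gas phase lowers the barrier, counted from the reactant at its lowest located minimum, by 1.2 kcal/mol, while at B3LYP-D3(BJ)/def2-SVP, in electronic energy, the SMD (solvation model based on density) continuum model of toluene in place of the gas phase moves the barrier, counted from the reactant at its lowest located minimum, by 0.7 kcal/mol, which counts as about the same. At B3LYP-D3(BJ)/def2-SVP, in electronic energy, a conductor-like polarizable continuum model of acetonitrile in place of the gas phase lowers the barrier, counted from the reactant at its lowest located minimum, by 2.3 kcal/mol, and at B3LYP-D3(BJ)/def2-SVP, in electronic energy, the SMD (solvation model based on density) continuum model of acetonitrile in place of the gas phase lowers the barrier, counted from the reactant at its lowest located minimum, by 2.0 kcal/mol.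

The path ends at the rearranged azide `C=CC(N=[N+]=[N-])(c1ccoc1)c1ccoc1`. The step has a reaction energy of 7.5 kcal/mol at B3LYP-D3(BJ)/def2-SVP in the gas phase, in electronic energy, between the minima at the two ends of the path. It also has a reaction energy of 4.4 kcal/mol at ωB97M-V/def2-TZVP//B3LYP-D3(BJ)/def2-SVP in the gas phase, in electronic energy, between the minima at the two ends of the path.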